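Bonds to make in `[CH2:2]=[O+:4][O-:1].O=C1CCC[CH:5]=[C:8]1F>>O=C1CCC[C@@H:5]2[O:1][O:4][CH2:2][C@:8]12F`: C2-C8 and O1-C5. Gone are two double bonds: C2-O4 drops to a single bond and C8-C5 drops to a single bond. The step drawn here, read from left to right, is a 1,3-dipolar cycloaddition of a carbonyl oxide to an alkene. On the left, `[CH2:2]=[O+:4][O-:1]` is the carbonyl oxide, a chain of three heavy atoms. C2 is a methylene end, double-bonded to O4, which carries the formal positive charge; O1 at the other end carries the formal negative charge. Its partner, `O=C1CCC[CH:5]=[C:8]1F`, is a six-membered ring with a ketone carbonyl and a ring double bond between C5 and C8. C8 carries fluorine and is bonded directly to the carbonyl carbon; C5 carries one hydrogen and a ring methylene. On the right stands a single molecule, `O=C1CCC[C@@H:5]2[O:1][O:4][CH2:2][C@:8]12F`, with no formal charges. The new bonds close a five-membered ring of C5, O1, O4, C2 and C8, which shares the C8-C5 bond with the six-membered ring. In the product, C8 bears fluorine, the carbonyl carbon, C5 and C2. C5 bears its hydrogen, O1, C8 and the ring methylene. C2 has two hydrogens, O4 and C8. The drawing fixes the configuration at both C5 and C8. A reaction energy is the difference between the separate, relaxed molecules of the two sides; the energies are electronic, in the gas phase; one set of geometries, optimised at B3LYP-D3(BJ)/def2-SVP, serves both levels. This step's reaction energy reads -57.2 kcal/mol at B3LYP/def2-SVP and -62.5 kcal/mol at B3LYP-D3(BJ)/def2-SVP: the reaction energy shifts by -5.3 kcal/mol. Over 241 counted steps of this class, the median shift is -5.2 kcal/mol and eight of ten fall between -6.5 kcal/mol and -4.5 kcal/mol; among those counted, this step lies inside that span. For a further step in this class, the reaction energy at B3LYP-D3(BJ)/def2-SVP is estimated as the one at B3LYP/def2-SVP less 5.2 kcal/mol, with a margin of 1.3 kcal/mol (how far that span reaches from its median); such a margin covers the move from one level to the other and says nothing of the error left at the second. On this step: -57.2 kcal/mol less 5.2 kcal/mol gives -62.4 kcal/mol; the calculation at B3LYP-D3(BJ)/def2-SVP has -62.5 kcal/mol, a gap of 0.1 kcal/mol, inside the margin.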